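To the forecaster, the first thought on seeing `C[C-:6](C)/[NH+:1]=[N:5]/O` and `[CH4:3]` was that a three-atom unit C6, N1, N5 would add over one bond of methane. The drawn structures say what must change. C6-C3 forms, N5-H3 forms and C3-H3 breaks, and the product is the single molecule `C[C:6](C)([NH:1][NH:5]O)[CH3:3]`. The reacting atoms C6, N1, N5, H3 and C3 make up a ring of five atoms at the transition state.

The forecaster reasoned that methane should be a poor partner, since its carbon-hydrogen bond was thought to be strong, nonpolar and not acidic. It reasoned that C3 would have to take on a crowded, five-neighbour character between H3 and C6. The forecaster thought that the hydroxy group on N5 would take away some of the basicity of N5, and it thought that N5 would keep enough electron density to accept H3. A high barrier was therefore expected. For the geometry, the forecaster argued that hydrogen should move easily, and that the methyl group could bond to C6 only once it had been released from H3. The forecaster expected C3-H3 to be stretched at the saddle point, and it expected N5-H3 to stand above its final bonded length. On the look of the transition state, the forecaster judged that the heavy distortion of methane and the position of the hydrogen between its two partners should outweigh the argument from the release of energy. Its guess was a central transition state.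

Bond orders (Wiberg, IAO basis) and IAO charges are ours, at B3LYP-D3(BJ)/def2-SVP on the geometries of the RGD1 data set. The saddle point and the energies are that set's own: electronic energies at B3LYP-D3/TZVP in the gas phase, each side as the set optimised it, each molecule on its own. The set assigned the saddle point to this reaction with a trained classifier, and it reports no path followed from it at a DFT level.

The geometry of the saddle point comes before the energies. The breaking bond of methane appears in the optimised structure as C3-H3 measuring 1.52 Å at the transition state. On this length, the forecast of 1.45 Å for C3-H3 was 0.07 Å too short, which counts as a hit. The new bond from nitrogen to hydrogen is found as N5-H3 measuring 1.21 Å. The forecast of 1.30 Å for N5-H3 was 0.09 Å too long, which counts as a hit. The carbon-carbon contact that closes the ring of five is C6-C3 measuring 2.43 Å, and its computed counterpart in electrons is a bond order of 0.34 for C6-C3.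

The next question is how far each bond stands between the reactant picture and the product picture. In shares of bond order, C3-H3 stands at 62% of its change in bond order at the transition state, and N5-H3 stands at 62% of its change in bond order. For the third bond, C6-C3 stands at 35% of its change in bond order. On average the three forming and breaking bonds stand at 53% of their change in bond order. As to where the saddle point lies between the two sides: the blind forecast that the transition state would be central holds: the transition state is central.

The energies remain. The calculation gives a reaction energy of -26.5 kcal/mol. For the back reaction there is a reverse barrier of 72.1 kcal/mol above the product. In the forward direction the saddle point has a barrier above the separate reactants that comes to 45.5 kcal/mol. For this height, the blind forecast of 55.0 kcal/mol for the barrier was 9.5 kcal/mol too high.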